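Good morning, everyone; work through this one with me. Here is the reaction as drawn: `c1coc([C:3]([CH2:9][CH2:5][CH:1]=[CH2:2])=[CH2:6])n1>>c1coc([C:3](=[CH2:9])[CH2:6][CH2:2][CH:1]=[CH2:5])n1`. What sits on the reacting atoms? C3 carries an oxazole ring, joined through the ring carbon that stands between the oxygen and the nitrogen. That ring has five atoms. C3 also holds a double bond to the methylene end C6 and a single bond to the methylene C9. C9 is bonded to a second methylene, C5, and C5 is bonded to C1, which holds a double bond to the methylene end C2.

Now walk along the chain: C6, C3, C9, C5, C1, C2. You pass a double bond, three single bonds and a double bond. Which bond can go? Look at the central one, C5-C9: each of its two atoms is attached to a carbon of a double bond. And where can a new bond appear? Between the two free ends of the chain, C2 and C6.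

The right-hand side tells you that this is what happens. C2-C6 forms and C5-C9 breaks. C1-C5 rises to a double bond, and so does C9-C3. C2-C1 drops to a single bond, and so does C3-C6. This is a Cope rearrangement, with one bond formed and one broken in a single step.

Where does the oxazole ring end up? It stays on C3, which now holds its double bond to C9 and its single bond to C6. Take the labels away and what do you have? The same compound on both sides, with C9 taking the place of C6 and C5 taking the place of C2.

What shape does the passage take? At the saddle point the six reacting atoms form a ring, and that ring is a boat. How high is this saddle point, then?

No structure was relaxed in a solvent: each number there rests on single points at the gas-phase geometries and is set against the gas phase; energies are electronic, at B3LYP-D3(BJ)/def2-SVP, the barrier counted from the minimum at the reactant end of the path; 0.5 kcal/mol or less counts as about the same. The calculation gives a barrier of 37.3 kcal/mol in the gas phase. Acetonitrile lowers the barrier by 0.5 kcal/mol in the conductor-like model and lowers it by 0.7 kcal/mol in SMD: the first counts as about the same as in the gas phase. Toluene lowers the barrier by 0.3 kcal/mol in the conductor-like model and lowers it by 0.3 kcal/mol in SMD: both count as about the same as in the gas phase. Between the two solvents in the conductor-like model the barrier differs by 0.2 kcal/mol, which counts as about the same. The charges are IAO charges. The labelled atoms are the six carbons of the chain as drawn, C1, C2, C3, C5, C6 and C9, and at them C2-C6 forms, C5-C9 breaks, C1-C5 and C9-C3 rise to double bonds, and C2-C1 and C3-C6 drop to single bonds. Signs aside, the labelled atoms bear about as much charge at the transition state as at the reactant end of the path. Of every 100 steps computed alike whose labelled atoms bear about as much charge, signs aside, at the transition state, acetonitrile in the conductor-like model lowers the barrier in 51, leaves it about the same in 33 and raises it in 16: this step is one of the 33 with about the same barrier; in SMD acetonitrile lowers this step's barrier.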